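I look at the drawing before anything else. Here is the fluoro member as a reaction: `C[C:4]1(C)[CH:2]=[CH:6][CH:5]=[C:3](F)[S:9]1>>C[C:4](C)=[CH:2]/[CH:6]=[CH:5]\[C:3](F)=[S:9]`. The ring has six atoms, one of them sulfur. C4 carries two methyl groups and is bonded to S9. C3 carries the fluorine and is bonded to S9 too. S9-C4 breaks, and the ring opens to a chain. Along that chain C2-C6 and C5-C3 drop to single bonds, while C4-C2, C6-C5 and S9-C3 rise to double bonds.

The other member is `CCO[C:3]1=[CH:5][CH:6]=[CH:2][C:4](C)(C)[S:9]1`. I see the same ring and the same two methyl groups, with an ethoxy group on C3 in place of the fluorine. That is the one change. It sits on C3, next to S9, and S9 is the atom that loses its bond to C4. Each group stands directly on the carbon that ends up double-bonded to sulfur.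

Now I ask what that change does to the barrier. The forecaster pictured negative charge building on sulfur in the transition state. The forecaster reasoned that the ethoxy oxygen would donate its lone pair into the developing double bond at C3. It thought fluorine would be a much weaker donor and a strong sigma withdrawer. The forecaster expected the ethoxy group to raise the closed reactant somewhat. It judged fluorine to be fairly neutral there. The forecaster concluded that the ethoxy member should have the lower barrier. The forecaster guessed a size for that gap as well.

The level is ωB97M-V/def2-TZVP//B3LYP-D3(BJ)/def2-SVP in the gas phase, the energies are given in electronic energy and a barrier is counted from the reactant at its lowest located minimum, unless something else is named. The blind forecast that the ethoxy member would have the lower barrier holds: the barrier in electronic energy above the reactant at its lowest located minimum at ωB97M-V/def2-TZVP//B3LYP-D3(BJ)/def2-SVP in the gas phase for the ethoxy member, 25.4 kcal/mol, is lower than that for the fluoro member, 26.6 kcal/mol. On the size of that gap, the blind forecast of 3.0 kcal/mol for the gap by which the ethoxy member would lie below the other, both barriers taken in electronic energy above the reactant at its lowest located minimum at ωB97M-V/def2-TZVP//B3LYP-D3(BJ)/def2-SVP in the gas phase, came out 1.8 kcal/mol too large, which counts as a hit. Going from the ethoxy member to the fluoro member, the barrier in electronic energy above the reactant at its lowest located minimum at ωB97M-V/def2-TZVP//B3LYP-D3(BJ)/def2-SVP in the gas phase of the fluoro member lies 1.2 kcal/mol above that of the ethoxy member.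

Now I go to each transition state. Bond orders are Wiberg bond orders in the IAO basis, at B3LYP-D3(BJ)/def2-SVP. The bond to ask about is S9-C4. The share of its change in bond order that S9-C4 has made at the transition state of the ethoxy member, 60%, and that at the transition state of the fluoro member, 65%, are about the same. I take that as the finding for this bond and move on.

Next I place each saddle point on the path. The transition state is late in both members.

Then I ask where the step ends, with each chain open. The reaction energy in electronic energy between the reactant and the product, each at its lowest located minimum at ωB97M-V/def2-TZVP//B3LYP-D3(BJ)/def2-SVP in the gas phase for the ethoxy member, 5.5 kcal/mol, is lower than that for the fluoro member, 9.4 kcal/mol.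

I finish with one further pair of barriers. The barrier in electronic energy above the reactant at its lowest located minimum at B3LYP-D3(BJ)/def2-SVP in the gas phase for the fluoro member, 18.7 kcal/mol, is higher than that for the ethoxy member, 16.4 kcal/mol.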